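`CC[CH:2]=[C:6]=O.CC[CH:4]=[C:5]=O`

Start with the drawn structures. In every member the fixed partner is `CCC=C=O`: its C2 carries an ethyl group and one hydrogen, and its C6 carries the oxygen and nothing else. The second partner is built the same way, with C5 as the carbon bonded to oxygen and C4 as the carbon that bears one hydrogen and the group that varies. The variable group therefore sits directly on a reacting atom. Take the isopropyl member as the example: `CC[CH:2]=[C:6]=O.CC(C)[CH:4]=[C:5]=O>>CC[C@H:2]1[C:6](=O)[C@H:4](C(C)C)[C:5]1=O`. Two new bonds form, C2-C5 and C6-C4. C2-C6 drops to a single bond, and C4-C5 drops to a single bond. The product `CC[C@H]1C(=O)[C@H](C(C)C)C1=O` is a four-membered ring of four carbons with two carbonyl groups opposite each other.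

The partners that vary, one by one: isopropyl `CC(C)[CH:4]=[C:5]=O`, chloro `O=[C:5]=[CH:4]Cl`, bromo `O=[C:5]=[CH:4]Br`, methoxy `CO[CH:4]=[C:5]=O`, ethyl `CCC=C=O`, tert-butyl `CC(C)(C)[CH:4]=[C:5]=O`, fluoro `O=[C:5]=[CH:4]F`. What differs is the atom bonded to C4 and what hangs on that atom. Three groups put a carbon there: ethyl, isopropyl and tert-butyl, with one, two and three carbons attached to it besides C4. Three put a halogen there: fluoro, chloro and bromo. Methoxy puts an oxygen there, and that oxygen carries a methyl group. In the ethyl member both partners are the same molecule.

Before any numbers, the reasoning from the structures. The forecaster reasoned that two things would set the ordering. It argued that an electronegative group with lone pairs on C4 would sit poorly on the ketene and would make that molecule readier to react. It expected that a larger alkyl group would get in the way of the forming C6-C4 bond and would make C5 less electrophilic. The forecaster expected that methoxy would give the lowest barrier of the seven. It thought that fluoro would come next and that chloro and then bromo would follow. Fluoro should destabilize its ketene strongly at a small size, and chloro and bromo should do so less. It expected that the alkyl members would come above all of these in the order ethyl, isopropyl, tert-butyl.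

Now for what the calculation gives. Barriers are counted from the separated molecules; unless something else is named they are given in electronic energy, in the gas phase, at ωB97M-V/def2-TZVP//B3LYP-D3(BJ)/def2-SVP. The blind forecast that the barriers would rise in the order the methoxy member, the fluoro member, the chloro member, the bromo member, the ethyl member, the isopropyl member and the tert-butyl member does not hold: in rising order of the barrier in electronic energy above the separated molecules at ωB97M-V/def2-TZVP//B3LYP-D3(BJ)/def2-SVP in the gas phase: the fluoro member, 7.3 kcal/mol; the methoxy member, 9.7 kcal/mol; the chloro member, 10.8 kcal/mol; the bromo member, 12.0 kcal/mol; the ethyl member, 17.8 kcal/mol, and the isopropyl member, 17.8 kcal/mol, and the tert-butyl member, 18.0 kcal/mol, about the same. Across the seven the calculation has a range of 10.7 kcal/mol between the lowest and the highest value of the barrier in electronic energy above the separated molecules at ωB97M-V/def2-TZVP//B3LYP-D3(BJ)/def2-SVP in the gas phase in the series. Beside it stands a range of 10.3 kcal/mol between the lowest and the highest value of the barrier in electronic energy above the separated molecules at B3LYP-D3(BJ)/def2-SVP in the gas phase in the series.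

Next question: which other quantity moves with these barriers? One at a time, beginning with the distance C6-C4 at the transition state. In rising order of the length of C6-C4 at the transition state: the bromo member, 2.67 Å, and the ethyl member, 2.69 Å, and the isopropyl member, 2.69 Å, and the tert-butyl member, 2.69 Å, and the chloro member, 2.70 Å, about the same; the fluoro member, 2.78 Å; the methoxy member, 2.85 Å. Does the barrier go along with that distance?

Among the seven members, in ten of the eleven pairs that differ in both, the lower barrier in electronic energy above the separated molecules at ωB97M-V/def2-TZVP//B3LYP-D3(BJ)/def2-SVP in the gas phase goes with the longer C6-C4 distance at the transition state, in the other one with the shorter; in seven further pairs the barrier differs though that distance does not.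

Next come the bond orders. By bond order is meant the Wiberg bond order in the IAO basis, at B3LYP-D3(BJ)/def2-SVP. The bond to look at now is C2-C5, the other new bond. In rising order of the share of its change in bond order that C2-C5 has made at the transition state: the methoxy member, 48%; the fluoro member, 57%; the chloro member, 70%, and the isopropyl member, 70%, and the bromo member, 71%, and the ethyl member, 71%, and the tert-butyl member, 71%, about the same. And does the barrier go along with this share?

Among the seven members, in ten of the eleven pairs that differ in both, the lower barrier in electronic energy above the separated molecules at ωB97M-V/def2-TZVP//B3LYP-D3(BJ)/def2-SVP in the gas phase goes with the smaller share of its change in bond order that C2-C5 has made at the transition state, in the other one with the larger; in seven further pairs the barrier differs though that share does not.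

Now three members one at a time, starting with methoxy. The transition state of the methoxy member is early, and on average the two forming bonds stand at 28% of their change in bond order at the transition state of the methoxy member. At the transition state of the methoxy member, C2-C5 is further along than C6-C4, and C6-C4 stands at 7% of its change in bond order at the transition state of the methoxy member. The fluoro member comes next: the transition state of the fluoro member is early, and on average the two forming bonds stand at 33% of their change in bond order at the transition state of the fluoro member. Then tert-butyl: the transition state of the tert-butyl member is central, and on average the two forming bonds stand at 43% of their change in bond order at the transition state of the tert-butyl member. At the transition state of the tert-butyl member, C6-C4 is less advanced than C2-C5, and C6-C4 stands at 15% of its change in bond order at the transition state of the tert-butyl member.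

One quantity is left: how evenly the two new bonds change. In rising order of the synchronicity at the transition state: the methoxy member, 0.24, and the fluoro member, 0.26, about the same; the chloro member, 0.32, and the bromo member, 0.33, and the tert-butyl member, 0.34, and the ethyl member, 0.35, and the isopropyl member, 0.35, about the same.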